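`N#Cc1cccc([C:4]2=[CH:7][CH2:8][CH2:5]2)c1>>N#Cc1cccc([C:4]([CH:7]=[CH2:8])=[CH2:5])c1`

`CC(C)O[C:4]1=[CH:7][CH2:8][CH2:5]1>>CC(C)O[C:4]([CH:7]=[CH2:8])=[CH2:5]`

Each of the two reactions drawn here, read from left to right, is an electrocyclic ring opening of a cyclobutene.

The single change between the two structures is the group on C4: the 3-cyanophenyl member carries there a benzene ring bearing a cyano group meta to C4, and the isopropoxy member an oxygen atom bonded to an isopropyl group. Each reactant is a cyclobutene, a carbon ring of four atoms with one double bond. Around the ring, C4 is double-bonded to C7, C7 carries one hydrogen and is joined to the methylene carbon C8, C8 is joined to the methylene carbon C5, and C5 is joined back to C4. In both reactions C8-C5 breaks and no new pair of atoms becomes bonded. C7-C4 drops to a single bond, while C8-C7 and C4-C5 each rise to a double bond. The changed group sits on C4, an atom whose double bond changes partner and a direct neighbour of C5, one end of the bond that breaks. Each product is an open-chain diene with terminal methylene groups at C5 and C8, its double bonds C4-C5 and C8-C7 linked through the single bond C7-C4, and with the 3-cyanophenyl or isopropoxy group on C4.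

Gaps of 1.0 kcal/mol or less are left uncalled; the barriers are given in electronic energy, in the gas phase; for either member a barrier is the height above the reactant at its lowest located minimum; the geometries come from B3LYP-D3(BJ)/def2-SVP for both levels.

At B3LYP/def2-SVP one finds a barrier of 36.2 kcal/mol for the 3-cyanophenyl member and of 38.4 kcal/mol for the isopropoxy member; the 3-cyanophenyl member's is the lower by 2.2 kcal/mol.

The 3-cyanophenyl member comes to a barrier of 35.4 kcal/mol at B3LYP-D3(BJ)/def2-SVP, the isopropoxy member to one of 37.8 kcal/mol; the gap is 2.4 kcal/mol, and the lower barrier is the 3-cyanophenyl member's.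

Set against B3LYP/def2-SVP, B3LYP-D3(BJ)/def2-SVP moves the 3-cyanophenyl member's barrier by -0.8 kcal/mol and the isopropoxy member's by -0.6 kcal/mol; the gap, the isopropoxy member's barrier less the 3-cyanophenyl member's, goes from +2.2 kcal/mol to +2.4 kcal/mol: a move of 0.2 kcal/mol.

Across 177 counted pairs of 120 reactions in this class, the sizes of the moves have these medians: 0.7 kcal/mol for a barrier, 0.1 kcal/mol for a gap; for eight of ten gaps the move is 0.8 kcal/mol or less; where the gap is called at B3LYP/def2-SVP, in 113 pairs, the order holds at B3LYP-D3(BJ)/def2-SVP in 107, turns in none and is too close to call in 6; the count takes in this pair too.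

As for a further pair of this class, the gap at B3LYP/def2-SVP carries over to B3LYP-D3(BJ)/def2-SVP as it is, within 0.8 kcal/mol in eight cases of ten; against a gap's 0.1 kcal/mol, a barrier's own median move is 0.7 kcal/mol: twice as much or more; none of these numbers says how accurate either level is.

This pair's own move of the gap, 0.2 kcal/mol, lies within the 0.8 kcal/mol that covers eight cases of ten; and the order stands: the lower barrier is the 3-cyanophenyl member's at B3LYP/def2-SVP and at B3LYP-D3(BJ)/def2-SVP.

How often such an estimate holds was counted on some computed cases of the class; for further cases it may hold less often.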